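Start with what is drawn. In `C[C:5](F)=[CH2:3].C[C:1](=[O:6])[O:8][OH:9]>>C[C@@:5]1(F)[CH2:3][O:9]1.C[C:1]([OH:6])=[O:8]` the alkene `[CH2:3]=[C:5](C)F` meets the peracid `C[C:1](=[O:6])[O:8][OH:9]`, and O9 is handed over to both alkene carbons. C3 is a plain methylene end. C5 carries a methyl group and a fluorine. In the second reaction, `C[C:5](C)=[CH2:3].C[C:1](=[O:6])[O:8][OH:9]>>C[C:5]1(C)[CH2:3][O:9]1.C[C:1]([OH:6])=[O:8]`, the alkene is `[CH2:3]=[C:5](C)C`, and a second methyl group stands on C5 where the fluorine was. The change sits directly on an atom that gains a bond. In both reactions C3-O9 and C5-O9 form, O9-O8 breaks, O9-H9 breaks and H9-O6 forms, giving an epoxide and acetic acid.

From the structures the forecaster reasoned that the oxygen being delivered seeks electrons and that the alkene would have to supply them. It reasoned that positive character should build up on the alkene carbons, above all on C5. A methyl group was thought to support that charge, while fluorine was expected to pull electrons away through the single-bond framework. The forecaster thought that the fluorine lone pairs would give back too little to make up for this. The forecaster expected size to play no part worth counting. It therefore expected the methyl member to react more readily.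

For the energies, what follows is electronic energy at ωB97M-V/def2-TZVP on geometries from B3LYP-D3(BJ)/def2-SVP in the gas phase wherever nothing else is named, with each barrier counted from the separated molecules. On the ranking, the blind forecast that the methyl member would have the lower barrier holds: the barrier in electronic energy above the separated molecules at ωB97M-V/def2-TZVP//B3LYP-D3(BJ)/def2-SVP in the gas phase for the methyl member, 21.7 kcal/mol, is lower than that for the fluoro member, 24.6 kcal/mol. Seen from one member to the other, the barrier in electronic energy above the separated molecules at ωB97M-V/def2-TZVP//B3LYP-D3(BJ)/def2-SVP in the gas phase of the fluoro member lies 2.9 kcal/mol above that of the methyl member. The blind forecast of 4.0 kcal/mol for the gap by which the methyl member would lie below the other, both barriers taken in electronic energy above the separated molecules at ωB97M-V/def2-TZVP//B3LYP-D3(BJ)/def2-SVP in the gas phase, came out 1.1 kcal/mol too large, which counts as a hit.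

Now the two transition states. To fix the terms, bond orders are Wiberg bond orders in the IAO basis, at B3LYP-D3(BJ)/def2-SVP. In the calculation, the transition state is early in both members. The changed group stands on C5. The bond to ask about is C5-O9: C5-O9 at the transition state of the methyl member, 2.13 Å, is longer than that bond at the transition state of the fluoro member, 2.09 Å. Within the fluoro member, C5-O9 at the transition state of the fluoro member, 2.09 Å, is longer than C3-O9, 2.03 Å, and at the transition state of the fluoro member, O9-O8 is further along than C5-O9. Within the methyl member, C3-O9 at the transition state of the methyl member, 2.04 Å, is shorter than C5-O9, 2.13 Å.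

Next comes the proton. For the fluoro member, O9-H9 at the transition state of the fluoro member, 1.02 Å, is shorter than H9-O6, 1.58 Å, and O9-O8 is further along than O9-H9 at the transition state of the fluoro member. For the methyl member, H9-O6 at the transition state of the methyl member, 1.61 Å, is longer than O9-H9, 1.01 Å, and O9-O8 is further along than O9-H9 at the transition state of the methyl member. On the remaining quantities, the two members are about the same in the C3-O9 distance, the O9-H9 distance, the O9-O8 distance, the mean share of their change in bond order that the several forming and breaking bonds have made and the synchronicity, all at the transition state.

As for where the step ends, the reaction energy in electronic energy between the separate, relaxed molecules of the two sides at ωB97M-V/def2-TZVP//B3LYP-D3(BJ)/def2-SVP in the gas phase for the methyl member, -51.0 kcal/mol, is higher than that for the fluoro member, -53.1 kcal/mol. At the level of the geometries themselves, the barrier in electronic energy above the separated molecules at B3LYP-D3(BJ)/def2-SVP in the gas phase for the methyl member, 10.9 kcal/mol, is lower than that for the fluoro member, 13.5 kcal/mol.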